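`Fc1ccc([C:10]2=[C:2](F)[C:4](=[O:7])[C:6](=[O:9])[O:5]2)cc1`

Let us begin with what both reactions share. Each starts from the same five-membered ring, made of C10, C2, C4, C6 and O5, with a fluorine on C2, O7 on C4, O9 on C6, and a double bond between C2 and C10. We put both on the board: `Fc1ccc([C:10]2=[C:2](F)[C:4](=[O:7])[C:6](=[O:9])[O:5]2)cc1>>[O+:9]#[C-:6].Fc1ccc([C:10](=[O:5])[C:2](F)=[C:4]=[O:7])cc1` and `F[C:2]1=[C:10](Cl)[O:5][C:6](=[O:9])[C:4]1=[O:7]>>[O+:9]#[C-:6].F[C:2]([C:10](Cl)=[O:5])=[C:4]=[O:7]`.

Reading across the arrow, O5-C6 breaks and C6-C4 breaks in the same step. C6 leaves with O9 as carbon monoxide, `[C-]#[O+]`, and the ring opens into a chain. In that chain O5-C10 rises to a double bond, C4-C2 rises to a double bond, and C2-C10 drops to a single bond, while in the carbon monoxide C6-O9 rises to a triple bond.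

Now the one thing we change: the group on C10, 4-fluorophenyl in one reaction and chloro in the other. Neither breaking bond touches C10. It stands next to O5, which loses its bond to C6, and two bonds away from C6 itself. So we have some open questions on the board. How high is the barrier in each member? Which breaking bond answers to the change, the one near the group or the one further off?

We fix our terms for energies. The setting, unless another is named: electronic energy, ωB97M-V/def2-TZVP//B3LYP-D3(BJ)/def2-SVP, the gas phase, with a barrier measured from the reactant at its lowest located minimum. With the group on C10 swapped, from the 4-fluorophenyl member to the chloro member the barrier in electronic energy above the reactant at its lowest located minimum at ωB97M-V/def2-TZVP//B3LYP-D3(BJ)/def2-SVP in the gas phase goes down by 11.1 kcal/mol, from 33.2 kcal/mol to 22.1 kcal/mol.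

Next we go to the two transition states and take the bonds one at a time. By bond order is meant the Wiberg bond order in the IAO basis, at B3LYP-D3(BJ)/def2-SVP. O5 is the atom beside C10. The bond to ask about now is O5-C6. The optimised structures have O5-C6 at 2.24 Å and C6-C4 at 2.25 Å at the transition state of the 4-fluorophenyl member, and O5-C6 at 2.25 Å and C6-C4 at 2.01 Å at the transition state of the chloro member. Across the pair, the two members are about the same in the O5-C6 distance and the share of its change in bond order that O5-C6 has made, all at the transition state.

We move on to C6-C4, the other bond to the departing carbon. In the computed structures, C6-C4 at the transition state of the 4-fluorophenyl member, 2.25 Å, is longer than that bond at the transition state of the chloro member, 2.01 Å. How far has this bond gone toward breaking? The share of its change in bond order that C6-C4 has made at the transition state of the 4-fluorophenyl member, 73%, is larger than that at the transition state of the chloro member, 54%. Within the chloro member we can set the two bonds against each other: O5-C6 is further along than C6-C4 at the transition state of the chloro member. Placing the saddle points on their paths, the transition state is late in both members.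

Where does each step end, once carbon monoxide has gone? In the calculation, the reaction energy in electronic energy between the separate, relaxed molecules of the two sides at ωB97M-V/def2-TZVP//B3LYP-D3(BJ)/def2-SVP in the gas phase for the chloro member, 10.7 kcal/mol, is lower than that for the 4-fluorophenyl member, 23.2 kcal/mol.

Does the C6-C4 distance at the transition state go along with the barrier in this pair?

In this pair the lower barrier in electronic energy above the reactant at its lowest located minimum at ωB97M-V/def2-TZVP//B3LYP-D3(BJ)/def2-SVP in the gas phase goes with the shorter C6-C4 distance at the transition state.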